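Which bonds have to be made and broken in `CO[C:9]1=[N:1][C@@H:4](c2ccc(C#N)cc2)[CH2:2]1>>CO[C:9](/[N:1]=[CH:4]/c1ccc(C#N)cc1)=[CH2:2]`? C2-C4 breaks, and that is the one bond lost; no bond forms between atoms that were apart. C2-C9 rises to a double bond, N1-C4 rises to a double bond, and C9-N1 drops to a single bond. In the drawn reactant the ring atoms are C9, N1, C4 and C2, a ring of four. C9 carries the methoxy group, and C4 carries the phenyl ring with its cyano group. In the drawn product C2 is a methylene end on C9, and the chain runs on through N1 to C4. The step drawn here, read from left to right, is a four-electron ring opening of a 1-azetine.

The saddle point and the minima on both sides were optimised at B3LYP-D3(BJ)/def2-SVP, and every further level here is a single point on those geometries. A sceptic wants two things known. How high is the saddle point above the ring? And does that figure belong to the step, or to the level that produced it?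

For the height, a convention is needed: energies are given in electronic energy at B3LYP-D3(BJ)/def2-SVP in the gas phase, unless something else is named, and a barrier is counted from the reactant at its lowest located minimum. On that footing the calculation finds a barrier in electronic energy above the reactant at its lowest located minimum at B3LYP-D3(BJ)/def2-SVP in the gas phase that comes to 29.3 kcal/mol.

Four further levels can now be put to the test. Taking the basis sets in turn, the saddle point and the ring yield a barrier in electronic energy above the reactant at its lowest located minimum at B3LYP/6-31G(d)//B3LYP-D3(BJ)/def2-SVP in the gas phase that comes to 29.8 kcal/mol. Next comes a barrier in electronic energy above the reactant at its lowest located minimum at B3LYP-D3(BJ)/def2-TZVP//B3LYP-D3(BJ)/def2-SVP in the gas phase that comes to 28.2 kcal/mol. What happens when the name of the level changes in its functional part? One answer is a barrier in electronic energy above the reactant at its lowest located minimum at PBE0-D3(BJ)/def2-SVP//B3LYP-D3(BJ)/def2-SVP in the gas phase that comes to 33.3 kcal/mol. The last level brings a barrier in electronic energy above the reactant at its lowest located minimum at ωB97X-D/def2-SVP//B3LYP-D3(BJ)/def2-SVP in the gas phase that comes to 36.4 kcal/mol.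

Now the two ends of the step. Does the open chain lie below the ring at every level, or does the sign hang on the level? The two minima give a reaction energy in electronic energy between the separate, relaxed molecules of the two sides at B3LYP-D3(BJ)/def2-SVP in the gas phase that comes to -5.3 kcal/mol. From the first single point comes a reaction energy in electronic energy between the separate, relaxed molecules of the two sides at B3LYP/6-31G(d)//B3LYP-D3(BJ)/def2-SVP in the gas phase that comes to -4.2 kcal/mol. The second supplies a reaction energy in electronic energy between the separate, relaxed molecules of the two sides at B3LYP-D3(BJ)/def2-TZVP//B3LYP-D3(BJ)/def2-SVP in the gas phase that comes to -5.8 kcal/mol. The third has a reaction energy in electronic energy between the separate, relaxed molecules of the two sides at PBE0-D3(BJ)/def2-SVP//B3LYP-D3(BJ)/def2-SVP in the gas phase that comes to 0.8 kcal/mol. The fourth has a reaction energy in electronic energy between the separate, relaxed molecules of the two sides at ωB97X-D/def2-SVP//B3LYP-D3(BJ)/def2-SVP in the gas phase that comes to 2.3 kcal/mol.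

Back to the barrier, with one remaining question: how far, and in which direction, does each single point stand from the geometry's own level? Begin again with the first of the four: going from B3LYP-D3(BJ)/def2-SVP to B3LYP/6-31G(d)//B3LYP-D3(BJ)/def2-SVP, in electronic energy in the gas phase, moves the barrier, counted from the reactant at its lowest located minimum, by 0.5 kcal/mol, which counts as about the same. For the second, going from B3LYP-D3(BJ)/def2-SVP to B3LYP-D3(BJ)/def2-TZVP//B3LYP-D3(BJ)/def2-SVP, in electronic energy in the gas phase, lowers the barrier, counted from the reactant at its lowest located minimum, by 1.1 kcal/mol. For the third, going from B3LYP-D3(BJ)/def2-SVP to PBE0-D3(BJ)/def2-SVP//B3LYP-D3(BJ)/def2-SVP, in electronic energy in the gas phase, raises the barrier, counted from the reactant at its lowest located minimum, by 4.0 kcal/mol. And for the fourth, going from B3LYP-D3(BJ)/def2-SVP to ωB97X-D/def2-SVP//B3LYP-D3(BJ)/def2-SVP, in electronic energy in the gas phase, raises the barrier, counted from the reactant at its lowest located minimum, by 7.1 kcal/mol. Outside that comparison, ωB97M-V/def2-TZVP, which benchmarks usually find more accurate, gives this step a barrier of 34.8 kcal/mol and a reaction energy of +2.0 kcal/mol on the same geometries. Whether the step is uphill or downhill therefore depends on the level.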